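The task is to follow the step `Fc1ccccc1[C:2]#[N+:1][S-:6].COC[C:4]#[CH:3]>>COC[c:4]1[c:2](-c2ccccc2F)[n:1][s:6][cH:3]1` from its two partners to the ring it closes, saying where the transition state lies and how high the barrier stands. The bonds that have to be made are C2-C4 and S6-C3, and no bond is drawn as breaking. C2-N1 and C4-C3 stand as triple bonds in the partners and as ring bonds in the product. In `Fc1ccccc1[C:2]#[N+:1][S-:6]`, C2 carries the fluorophenyl group and is triply bonded to N1, N1 carries S6, and the formal charges are plus on N1 and minus on S6. In `COC[C:4]#[CH:3]`, C4 carries the methoxymethyl group, and C3 is the terminal carbon with its hydrogen. C2 is the carbon that meets C4 and S6 is the sulfur that meets C3, so the two ends of the three-atom chain C2, N1, S6 add across the two ends of C4-C3. The fluorine and the ether oxygen take part in neither new bond.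

As drawn, from left to right, this step is a 1,3-dipolar cycloaddition of a nitrile sulfide to an alkyne.

The product is drawn with a five-membered ring. Going round it one meets C2, N1, S6, C3 and C4, with the fluorophenyl group on C2, the methoxymethyl group on C4 and the hydrogen on C3.

Two things remain to be found from the calculation: the place of the transition state and its height. What follows is electronic energy at B3LYP-D3(BJ)/def2-SVP in the gas phase wherever nothing else is named, with each barrier counted from the complex of the two partners. Also, by bond order is meant the Wiberg bond order in the IAO basis, by charge the IAO charge.

Where does the transition state lie? The transition state lies at 25% of the stretch of the path in which the bonds change. The atoms to watch there are C2, C4, S6 and C3: at 25% of the stretch of the path in which the bonds change the electronic energy at B3LYP-D3(BJ)/def2-SVP in the gas phase is 15.3 kcal/mol above the complex of the two partners, with C2-C4 at 2.39 Å (bond order 0.22), S6-C3 at 2.63 Å (0.26).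

How high is the barrier? The calculation gives a barrier in electronic energy above the complex of the two partners at B3LYP-D3(BJ)/def2-SVP in the gas phase that comes to 15.3 kcal/mol. Right beside it stands a barrier in electronic energy above the complex of the two partners at ωB97M-V/def2-TZVP//B3LYP-D3(BJ)/def2-SVP in the gas phase that comes to 17.6 kcal/mol.

How far have the bond changes come at the transition state? Judged by how far the bond changes have come, the transition state is early. The path has a single stage.

Back at C2-C4 and S6-C3, at 99% of the stretch of the path in which the bonds change the electronic energy at B3LYP-D3(BJ)/def2-SVP in the gas phase is 62.2 kcal/mol below the complex of the two partners, with C2-C4 at 1.49 Å (bond order 1.15), S6-C3 at 1.86 Å (1.12). The point at 99% of that stretch is not the path's end: its energy stands 9.1 kcal/mol above the minimum at the product end of the path. The calculation finds for the step a -71.3 kcal/mol reaction energy in electronic energy between the minima at the two ends of the path at B3LYP-D3(BJ)/def2-SVP in the gas phase. On the same geometries the more reliable ωB97M-V/def2-TZVP gives this step a reaction energy of -80.1 kcal/mol.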